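What sits on the atoms that will react? In one molecule, `CC(C)(C)[C:8]#[N+:6][N-:5]C`, a tert-butyl group stands on C8 and a methyl group stands on N5, with N6 between these two ends and carrying no group of its own. In the other, `C[Se][CH:7]=[CH2:1]`, a methylseleno group stands on C7, while C1 is a methylene end with hydrogen alone. Each carbon of the double bond can meet either end of the three-atom chain, so two rings are possible.

What exactly does each pairing make? On the substituted carbon at nitrogen path, drawn as `CC(C)(C)[C:8]#[N+:6][N-:5]C.C[Se][CH:7]=[CH2:1]>>C[Se][C@@H:7]1[N:5](C)[N:6]=[C:8](C(C)(C)C)[CH2:1]1`, C8-C1 forms and N5-C7 forms: the carbon with the selenium group ends up bonded to nitrogen. On the substituted carbon at carbon path, drawn as `CC(C)(C)[C:8]#[N+:6][N-:5]C.C[Se][CH:7]=[CH2:1]>>C[Se][C@@H:7]1[C:8](C(C)(C)C)=[N:6][N:5](C)[CH2:1]1`, C8-C7 forms and N5-C1 forms: that same carbon ends up bonded to C8. The two products, `C[Se][C@H:7]1[CH2:1][C:8](C(C)(C)C)=[N:6][N:5]1C` and `C[Se][C@H:7]1[CH2:1][N:5](C)[N:6]=[C:8]1C(C)(C)C`, each hold a ring of five atoms, and C1-C7 drops to a single bond and N6-C8 to a double bond in both. Nothing in the drawing gives a barrier.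

What could one expect from the structures alone? The forecaster reasoned that the lone pairs on selenium would mix into the filled orbital of the alkene and push its density toward C1. It thought that the empty orbital of the other molecule would have its larger lobe on C8. The forecaster argued that the best overlap would therefore pair C8 with C1 and N5 with C7. It reasoned that the tert-butyl group on C8 would stay clear of the methylseleno group in that pairing, and that N5 with its small methyl would accept C7. The forecaster expected that the substituted carbon at nitrogen path would have the clearly lower barrier.

For the energies, unless the sentence names something else, read every energy as electronic energy at ωB97M-V/def2-TZVP on geometries from B3LYP-D3(BJ)/def2-SVP in the gas phase and every barrier as measured from the separated molecules. The blind forecast that the substituted carbon at nitrogen path would have the lower barrier does not hold: the barrier in electronic energy above the separated molecules at ωB97M-V/def2-TZVP//B3LYP-D3(BJ)/def2-SVP in the gas phase on the substituted carbon at nitrogen path, 5.8 kcal/mol, and that on the substituted carbon at carbon path, 5.1 kcal/mol, are about the same.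

A sceptic asks next how much weight that gap can bear. The barrier in electronic energy above the separated molecules at ωB97M-V/def2-TZVP//B3LYP-D3(BJ)/def2-SVP in the gas phase of the substituted carbon at carbon path and that of the substituted carbon at nitrogen path lie 0.7 kcal/mol apart, which counts as about the same. The substituted carbon at carbon path and the substituted carbon at nitrogen path lie too close to name a winner.

What do the saddle points look like? On each path the reacting atoms form a ring of five atoms there. To follow the new bonds one needs a yardstick: bond orders are Wiberg bond orders in the IAO basis, at B3LYP-D3(BJ)/def2-SVP. Where on the way do the two structures stand? The transition state is early in both paths.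

How far has each new bond come? Take the pairing of C8 with C1 and N5 with C7. C8-C1 has covered 25% of the way to its product bond order at the transition state of the substituted carbon at nitrogen path, and N5-C7 has covered 20% of the way to its product bond order. Now the other pairing, C8 with C7 and N5 with C1. C8-C7 has covered 26% of the way to its product bond order at the transition state of the substituted carbon at carbon path, and N5-C1 has covered 26% of the way to its product bond order. N5-C1 and C8-C7 are about equally far along at the transition state of the substituted carbon at carbon path.

Is the balance between the two new bonds alike at both saddle points? Synchronicity is the number to ask for here. The synchronicity at the transition state of the substituted carbon at carbon path, 1.00, is larger than that at the transition state of the substituted carbon at nitrogen path, 0.88. And what of the mean progress of the two bonds on each path? The mean share of their change in bond order that the two forming bonds have made at the transition state of the substituted carbon at nitrogen path, 22%, and that at the transition state of the substituted carbon at carbon path, 26%, are about the same.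

What is there to tell the two rings apart once they are closed? The reaction energy in electronic energy between the separate, relaxed molecules of the two sides at ωB97M-V/def2-TZVP//B3LYP-D3(BJ)/def2-SVP in the gas phase on the substituted carbon at nitrogen path, -71.9 kcal/mol, and that on the substituted carbon at carbon path, -72.0 kcal/mol, are about the same.

One check remains: what does the level used for the geometries give for the two barriers? The barrier in electronic energy above the separated molecules at B3LYP-D3(BJ)/def2-SVP in the gas phase on the substituted carbon at nitrogen path, 2.0 kcal/mol, and that on the substituted carbon at carbon path, 1.1 kcal/mol, are about the same.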